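In `[CH3:5][OH:1].c1cc(C[CH:8]=[O:4])ccn1>>[CH2:5]=[O:1].c1cc(C[CH2:8][OH:4])ccn1`, the bonds to be made are H5-C8 and H1-O4, and the bonds to be broken are H5-C5 and O1-H1. The step drawn here, read from left to right, is an uncatalysed transfer of two hydrogens from an alcohol to a carbonyl group. The alcohol is methanol, `[CH3:5][OH:1]`. Its carbon C5 carries three hydrogens, H5 among them, and a single bond to O1, and O1 carries H1. The carbonyl partner is the aldehyde `[O:4]=[CH:8]Cc1ccncc1`. Its carbonyl carbon C8 is double-bonded to O4 and also carries one hydrogen and a methylene group. That methylene group links C8 to a pyridine ring, a six-membered ring of five carbons and one nitrogen, and it is attached at the ring carbon opposite the nitrogen. The ring nitrogen carries no hydrogen, and neither molecule bears a formal charge as drawn. In this step H5 goes from C5 to C8, and H1 goes from O1 to O4. One of the hydrogens is thus exchanged between two carbons, and the other between two oxygens. C5-O1 rises to a double bond, and C8-O4 drops to a single bond. The new molecules are formaldehyde, `[CH2:5]=[O:1]`, where C5 now bears two hydrogens and O1 bears none, and the primary alcohol `[OH:4][CH2:8]Cc1ccncc1`, where C8 now bears two hydrogens, one of them the former H5, and O4 bears the former H1. The methylene link and the pyridine ring appear unchanged on the product side.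
Electronic energies in the gas phase, barriers from the separated molecules; both levels on geometries from B3LYP-D3(BJ)/def2-SVP. This step's barrier is 25.1 kcal/mol at B3LYP/def2-SVP and 20.9 kcal/mol at B3LYP-D3(BJ)/def2-SVP: it moves by -4.2 kcal/mol. Its class, 51 steps computed alike, has a median of -5.2 kcal/mol for that change, with eight of ten from -6.9 kcal/mol to -4.1 kcal/mol: this step lies inside that span. The barrier at B3LYP/def2-SVP with the class's median added came within 1.7 kcal/mol of the barrier at B3LYP-D3(BJ)/def2-SVP in eight of ten or more of these steps: allow for as much on a next step of the class. On this step itself 25.1 kcal/mol with the median added gives 19.9 kcal/mol, 1.0 kcal/mol from the 20.9 kcal/mol at B3LYP-D3(BJ)/def2-SVP: within that allowance; without the median added the miss is 4.2 kcal/mol; this step is one of the 51 steps counted. On the same geometries the more reliable ωB97M-V/def2-TZVP gives this step a barrier of 29.6 kcal/mol.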